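`C[C:1]1=[CH:3]CC[CH:8]=[CH:5]1.c1coc([CH:4]=[O:6])n1`

The bonds change in a ring of six reacting atoms at the saddle point, namely C8, C5, C1, C3, O6 and C4, in this step: `C[C:1]1=[CH:3]CC[CH:8]=[CH:5]1.c1coc([CH:4]=[O:6])n1>>C[C:1]1=[CH:5][C@@H:8]2CC[C@H:3]1[O:6][C@@H:4]2c1ncco1`. As drawn, from left to right, this step is a hetero-Diels-Alder reaction of a diene with a heterodienophile.

Before any energy is trusted, the drawing has to be checked atom by atom. On the left, C1 bears the methyl group and is double-bonded to C3, C8 is double-bonded to C5, and a single bond joins C1 to C5. In the partner, C4 is double-bonded to O6 and bears a five-membered ring that holds an oxygen and a nitrogen. On the right, C8-C4 is a new bond and C3-O6 is a new bond. C5-C1 rises to a double bond. C1-C3 drops to a single bond, C8-C5 drops to a single bond, and C4-O6 drops to a single bond.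

What stands behind a barrier quoted for this step? A set of geometries and a level. The saddle point, endo in shape, and the minima on both sides were optimised at B3LYP-D3(BJ)/def2-SVP; M06-2X/6-311+G(d,p) and ωB97X-D/6-311+G(d,p) are single points on those geometries. Three questions are open. How high is the saddle point at each level? What is the reaction energy at each? And how large is each shift against the geometry's own level?

Energies are given in electronic energy at B3LYP-D3(BJ)/def2-SVP in the gas phase and a barrier is counted from the separated molecules, unless something else is named. The calculation starts from a barrier of 14.6 kcal/mol above the separated molecules, in electronic energy at B3LYP-D3(BJ)/def2-SVP in the gas phase. The first single point brings a barrier of 18.9 kcal/mol above the separated molecules, in electronic energy at M06-2X/6-311+G(d,p)//B3LYP-D3(BJ)/def2-SVP in the gas phase. The second single point brings a barrier of 21.0 kcal/mol above the separated molecules, in electronic energy at ωB97X-D/6-311+G(d,p)//B3LYP-D3(BJ)/def2-SVP in the gas phase.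

Now the other end of the path. Here the optimised structures give a reaction energy of -19.7 kcal/mol between the separate, relaxed molecules of the two sides, in electronic energy at B3LYP-D3(BJ)/def2-SVP in the gas phase. The first single point carries a reaction energy of -22.9 kcal/mol between the separate, relaxed molecules of the two sides, in electronic energy at M06-2X/6-311+G(d,p)//B3LYP-D3(BJ)/def2-SVP in the gas phase. The second single point carries a reaction energy of -20.7 kcal/mol between the separate, relaxed molecules of the two sides, in electronic energy at ωB97X-D/6-311+G(d,p)//B3LYP-D3(BJ)/def2-SVP in the gas phase.

How large, then, is each shift in the barrier? For the first single point, with B3LYP-D3(BJ)/def2-SVP as the reference, M06-2X/6-311+G(d,p)//B3LYP-D3(BJ)/def2-SVP gives a barrier, counted from the separated molecules, that is 4.3 kcal/mol higher, in electronic energy in the gas phase. For the second single point, with B3LYP-D3(BJ)/def2-SVP as the reference, ωB97X-D/6-311+G(d,p)//B3LYP-D3(BJ)/def2-SVP gives a barrier, counted from the separated molecules, that is 6.4 kcal/mol higher, in electronic energy in the gas phase.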